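The ring of atoms in which the bonds change can be read from the reaction as drawn, `O=C[C:4](C=O)=[S+:7][O-:8].C[C:2]#[C:9]Br>>C[C:2]1=[C:9](Br)[O:8][S:7][C:4]1(C=O)C=O`: C4, S7 and O8 come from the sulfine, C2 and C9 from the alkyne, five atoms in all. As drawn, from left to right, this step is a 1,3-dipolar cycloaddition of a sulfine (a thiocarbonyl oxide) to an alkyne. C4 carries two formyl groups, C2 a methyl group and C9 a bromine atom. Two bonds form, C4-C2 and O8-C9, and they close the ring. C4-S7 drops to a single bond. C2-C9, a triple bond in the alkyne, is a double bond in the product. The formal charges drawn on S7 and O8 are gone in the product.

How high is the barrier of this step, and what kind of energy does that height refer to? How far does the number move from one kind of energy to the next, and from one level of theory to the next? An answer needs a stated convention: here the level is ωB97M-V/def2-TZVP//B3LYP-D3(BJ)/def2-SVP in the gas phase, energies are told in electronic energy and a barrier is measured from the separated molecules, save where something else is named.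

The bare electronic energy is the place to start, and for this saddle point the calculation gives a 22.3 kcal/mol barrier in electronic energy above the separated molecules at ωB97M-V/def2-TZVP//B3LYP-D3(BJ)/def2-SVP in the gas phase. Zero-point energy is the next term to include, and with it the step has a 23.0 kcal/mol barrier in electronic energy with zero-point energy above the separated molecules at ωB97M-V/def2-TZVP//B3LYP-D3(BJ)/def2-SVP in the gas phase. The same comparison can be made at the level of the geometry: at B3LYP-D3(BJ)/def2-SVP in the gas phase, electronic energy with zero-point energy in place of electronic energy moves the barrier, counted from the separated molecules, by 0.7 kcal/mol: the two values count as about the same. Enthalpy comes next, with a 22.5 kcal/mol barrier in enthalpy above the separated molecules at ωB97M-V/def2-TZVP//B3LYP-D3(BJ)/def2-SVP in the gas phase. The step then shows a 35.2 kcal/mol barrier in free energy (harmonic, 1 atm) above the separated molecules at ωB97M-V/def2-TZVP//B3LYP-D3(BJ)/def2-SVP in the gas phase. For the same change of kind at the level of the geometry, at B3LYP-D3(BJ)/def2-SVP in the gas phase, free energy (harmonic, 1 atm) in place of electronic energy raises the barrier, counted from the separated molecules, by 12.9 kcal/mol.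

The vibrations can also be treated differently. In the treatment of low modes after Grimme, the entropy of each vibration lies between that of a harmonic oscillator and that of a free rotor, closer to the rotor the softer the vibration, while zero-point energy and enthalpy stay harmonic. This treatment gives a 35.9 kcal/mol barrier in free energy (low modes after Grimme, 1 atm) above the separated molecules at ωB97M-V/def2-TZVP//B3LYP-D3(BJ)/def2-SVP in the gas phase. The standard state is the remaining choice in this series. With harmonic vibrations, the change of standard state gives a 33.3 kcal/mol barrier in free energy (harmonic, 1 M) above the separated molecules at ωB97M-V/def2-TZVP//B3LYP-D3(BJ)/def2-SVP in the gas phase. With the low modes after Grimme, it gives a 34.0 kcal/mol barrier in free energy (low modes after Grimme, 1 M) above the separated molecules at ωB97M-V/def2-TZVP//B3LYP-D3(BJ)/def2-SVP in the gas phase.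

The functional and basis set are a separate question, and the structures stay the same while they change: keeping the structures of the saddle point and of the minima on both sides as B3LYP-D3(BJ)/def2-SVP gave them, the barrier in electronic energy above the separated molecules in the gas phase is 11.7 kcal/mol at B3LYP-D3(BJ)/def2-SVP, 15.5 kcal/mol at M06-2X/6-31G(d), 11.8 kcal/mol at PBE0-D3(BJ)/def2-SVP, 25.7 kcal/mol at ωB97X-D/def2-TZVP and 22.3 kcal/mol at ωB97M-V/def2-TZVP. Each of these levels can then be compared with the level of the geometry. Set against B3LYP-D3(BJ)/def2-SVP, PBE0-D3(BJ)/def2-SVP//B3LYP-D3(BJ)/def2-SVP moves the barrier, counted from the separated molecules, by 0.1 kcal/mol: the two values count as about the same; both barriers are in electronic energy in the gas phase. Set against B3LYP-D3(BJ)/def2-SVP, M06-2X/6-31G(d)//B3LYP-D3(BJ)/def2-SVP raises the barrier, counted from the separated molecules, by 3.8 kcal/mol; both barriers are in electronic energy in the gas phase. Set against B3LYP-D3(BJ)/def2-SVP, ωB97X-D/def2-TZVP//B3LYP-D3(BJ)/def2-SVP raises the barrier, counted from the separated molecules, by 14.0 kcal/mol; both barriers are in electronic energy in the gas phase.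

The barrier leaves one question open: where does the step lead once the ring has closed? The step has a reaction energy of -45.7 kcal/mol in electronic energy between the minima at the two ends of the path at ωB97M-V/def2-TZVP//B3LYP-D3(BJ)/def2-SVP in the gas phase. The same path shows a reaction energy of -50.5 kcal/mol in electronic energy between the minima at the two ends of the path at B3LYP-D3(BJ)/def2-SVP in the gas phase.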